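Student: How do I get a feeling for the barrier of this nitrile-to-isonitrile shift without running the calculation?

Tutor: Let us begin with your question in its sharpest form: what can be said about this barrier before anything is computed for this molecule? The drawings come first. The reactant is `N#C[CH2:5][C:4]#[N:3]`, a methylene carbon, C5, that carries two cyano groups. In one of them the carbon is C4 and the nitrogen is N3. The product is `N#C[CH2:5][N+:3]#[C-:4]`. There the same methylene carbon is bonded to N3, which now bears a formal positive charge, and C4 sits at the end with a formal negative charge. The other cyano group is drawn the same on both sides.

Which bonds have to change, then? C4-C5 breaks, and N3-C5 forms. The three reacting atoms N3, C4 and C5 make a ring of three atoms at the transition state, while N3 and C4 stay joined to one another throughout. One molecule goes in and one comes out.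

How high is the climb? For that we need a convention: barriers are counted from the minimum at the reactant end of the path; unless something else is named they are given in electronic energy, in the gas phase, at ωB97M-V/def2-TZVP//B3LYP-D3(BJ)/def2-SVP. The path of this molecule has a 59.3 kcal/mol barrier in electronic energy above the minimum at the reactant end of the path at ωB97M-V/def2-TZVP//B3LYP-D3(BJ)/def2-SVP in the gas phase. And where does the isonitrile end up against the dinitrile? The two ends of the path are separated by a reaction energy of 21.6 kcal/mol in electronic energy between the minima at the two ends of the path at ωB97M-V/def2-TZVP//B3LYP-D3(BJ)/def2-SVP in the gas phase. As to where on the path the top lies, the saddle point is central.

Now pretend we lacked that result and had only relatives of this reaction to lean on. Which relatives count, and what do they share?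

What makes these reactions one class: N3-C5 forms, and C4-C5 breaks; one reactant molecule; the data set of Grambow, Pattanaik and Green, computed anew at B3LYP-D3(BJ)/def2-SVP. Nothing else is shared by rule. The numbers of the class are counted over 49 of the reactions of this class from the data set of Grambow, Pattanaik and Green that we have computed anew, drawn by lot, each with a path of our own that joins its two ends.

Counted over that set, the calculations give a median barrier of the class of 58.4 kcal/mol in electronic energy above the minimum at the reactant end of the path. That median is our anchor; it is not this reaction's own barrier. Toward the upper end of the spread stands a 90th-percentile barrier of the class of 62.9 kcal/mol, and the energies of reaction have a median reaction energy of the class of 20.3 kcal/mol in electronic energy.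

What does the card say for our dinitrile, and how near did it come? Here the class card's estimate of 58.4 kcal/mol for the barrier in electronic energy above the minimum at the reactant end of the path at ωB97M-V/def2-TZVP//B3LYP-D3(BJ)/def2-SVP in the gas phase, made without this reaction, came out 0.9 kcal/mol too low. How much trust does such a number deserve in general? The test of the card on itself yields a mean absolute error of 6.3 kcal/mol for the card's own estimate of the barrier in electronic energy (the median of the other members), each member left out in turn, and for 45% of the members the left-out estimate lies within two kcal/mol of the calculated barrier.

The same game can be played with the geometry. How wide is the spread of the two bonds at the saddle points? The set shows a 90th-percentile N3-C5 length of 2.04 Å at the transition states of the class and a 10th-percentile C4-C5 length of 1.69 Å. For the new bond of our molecule, the class card's estimate of 1.85 Å for N3-C5 at the transition state, made without this reaction, came out 0.02 Å too long. For the old one, the class card's estimate of 1.80 Å for C4-C5 at the transition state, made without this reaction, came out exactly right. The optimised saddle point of this reaction itself has 1.83 Å for N3-C5 and 1.80 Å for C4-C5 at the transition state.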